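`N#CC[C:7]1=[C:3](Cl)[CH2:4][N:9]=[N:5][CH2:2]1`

Which bonds have to be made and which broken? Keep your eye on C4-N9 and C2-N5 as you read the reaction: `N#CC[C:7]1=[C:3](Cl)[CH2:4][N:9]=[N:5][CH2:2]1>>N#CC[C:7]([C:3](Cl)=[CH2:4])=[CH2:2].[N:9]#[N:5]`. As drawn, from left to right, this step is a retro-Diels-Alder loss of dinitrogen from a 3,6-dihydropyridazine to a diene.

What is the molecule on the left? It is a six-membered ring of four carbons and two nitrogens, running C7, C3, C4, N9, N5, C2 and back to C7, with one double bond between two ring carbons and another between the two nitrogens. What stands on the right? You have two molecules: an open-chain diene whose four-carbon backbone runs C4, C3, C7, C2, and dinitrogen, made of N9 and N5. Now the bonds. C4-N9 and C2-N5 break, and those two carbon-nitrogen bonds are gone from the product side. Does any pair of atoms become bonded that was unbonded on the left? None does; what is new on the right is bond order. C4-C3 rises to a double bond, C7-C2 rises to a double bond, C3-C7 drops to a single bond, and N5-N9 rises to a triple bond. And what sits at the reacting atoms? C4 and C2 each carry two hydrogens on the left. C3 carries a chlorine atom, and C7 carries a methylene joined to the cyano group.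

The comparison is of electronic energies in the gas phase; one set of geometries, optimised at B3LYP-D3(BJ)/def2-SVP, serves both levels; by reaction energy is meant the difference between the separate, relaxed molecules of the two sides. From B3LYP/def2-SVP to B3LYP-D3(BJ)/def2-SVP this step's reaction energy goes from -34.0 kcal/mol to -30.3 kcal/mol, a shift of +3.7 kcal/mol. In this class, with 345 steps counted, the median shift is +3.9 kcal/mol and eight of ten fall between +3.3 kcal/mol and +5.6 kcal/mol; this step is among those counted and lies inside that span. For a further step of this class, the reaction energy at B3LYP-D3(BJ)/def2-SVP is estimated as the one at B3LYP/def2-SVP plus 3.9 kcal/mol; the margin is 1.7 kcal/mol, as far as that span reaches from the median; that margin is on the change of level alone. Applied to this step, the rule turns -34.0 kcal/mol into -30.1 kcal/mol (plus 3.9 kcal/mol), against -30.3 kcal/mol at B3LYP-D3(BJ)/def2-SVP, 0.2 kcal/mol away, inside the margin. This step's reaction energy is better taken from ωB97M-V/def2-TZVP, which on the same geometries gives -36.1 kcal/mol.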